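What could the forecaster see? It had the structures and the bonds that change, along with the level and the medium, and no number of the calculation. The reaction as drawn is `C=[C:8](C)[NH:7][CH:4](C)[N:3](C)N>>[H]/[N:7]=[CH:4]/C.C=[C:8](C)[N:3](C)N`.

What do the structures say? In `C=[C:8](C)[NH:7][CH:4](C)[N:3](C)N`, N3 carries a methyl group and an amino group and is bound to C4. C4 carries a methyl group and links N3 to N7. N7 is bound to C8, and C8 carries a methyl group and a double bond to a methylene end. The drawing asks for four changes: N3-C8 forms, N7-C8 breaks, C4-N3 breaks, and C4-N7 rises to a double bond. The carbon fragment with its methylene end finishes on N3 as `C=[C:8](C)[N:3](C)N`, and C4 and N7 leave as `[H]/[N:7]=[CH:4]/C`. The reacting atoms N3, C4, N7 and C8 form a ring of four atoms at the transition state.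

How hard should such a shift be? To the forecaster this was a four-center transfer of the vinyl fragment from one nitrogen to the other. The forecaster reasoned that the tight ring would be costly to pass through. It argued that the atoms could not simply part as a clean ion pair. The forecaster thought that the lone pairs on N3 and N7 would help, and that the methyl groups on C4 and C8 would support any positive character. It concluded that these aids would lower the barrier without removing the cost of the tight ring.

What should the saddle point look like? The forecaster expected N3-C8 to be well extended, since C8 would pyramidalize only in part. N7-C8 was expected to be stretched but less so, since it should keep partial conjugation with the alkene until late. The forecaster judged bond making and bond breaking to be roughly balanced, which should put the transition state near the middle of the path.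

How high is the climb? The level is B3LYP-D3(BJ)/def2-SVP in the gas phase and the energies are given in electronic energy, unless something else is named; a barrier is counted from the minimum at the reactant end of the path. The overall step carries a reaction energy of 12.3 kcal/mol in electronic energy between the minima at the two ends of the path at B3LYP-D3(BJ)/def2-SVP in the gas phase. The climb to the saddle point comes out as a 73.5 kcal/mol barrier in electronic energy above the minimum at the reactant end of the path at B3LYP-D3(BJ)/def2-SVP in the gas phase. The blind forecast of 36.0 kcal/mol for the barrier in electronic energy above the minimum at the reactant end of the path at B3LYP-D3(BJ)/def2-SVP in the gas phase was 37.5 kcal/mol too low.

How far apart do the atoms stand at the saddle point? Take the new bond. The forming bond ends as N3-C8 measuring 1.40 Å at the product end of the path. On the way there, the optimised saddle point has N3-C8 measuring 1.60 Å at the transition state. The forecast of 2.05 Å for N3-C8 was 0.45 Å too long.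

Now the bond that C8 gives up. The path starts with N7-C8 measuring 1.40 Å at the reactant end of the path and the saddle point has N7-C8 measuring 1.95 Å at the transition state. The forecast of 1.80 Å for N7-C8 was 0.15 Å too short, which counts as a hit. But the guess that N7-C8 would be less stretched than N3-C8 did not hold.

The other breaking bond lies between C4 and N3. The computed path opens with C4-N3 measuring 1.47 Å at the reactant end of the path and reaches C4-N3 measuring 1.61 Å at the transition state. C4-N3 at the transition state, 1.61 Å, is shorter than N7-C8, 1.95 Å.

What binds the four atoms of the ring at the saddle point? The bond orders are of Wiberg's kind, in the IAO basis and the charges are IAO charges. The calculation assigns a bond order of 0.78 for N3-C8 at the transition state, a bond order of 0.45 for N7-C8 and a bond order of 0.76 for C4-N3. The bond order of N7-C8 at the transition state, 0.45, is smaller than that of C4-N3, 0.76. The bond between C4 and N7 rises to a double bond in the drawn product. On the way, the saddle point has a bond order of 1.14 for C4-N7 at the transition state.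

Which atoms of the ring change their charge? The nitrogen that ends in the small fragment starts with -0.37 e on N7 at the reactant end of the path and comes to -0.61 e on N7 at the transition state. The other nitrogen starts with -0.17 e on N3 at the reactant end of the path and comes to 0.07 e on N3 at the transition state. The carbon that moves between the nitrogens starts with 0.13 e on C8 at the reactant end of the path and comes to 0.17 e on C8 at the transition state. The remaining ring carbon starts with 0.10 e on C4 at the reactant end of the path and comes to 0.12 e on C4 at the transition state.

Where on the path does the saddle point stand? N3-C8 has covered 70% of the way to its product bond order. N7-C8 has covered 60% of the way to its product bond order. C4-N3 has covered 22% of the way to its product bond order. The three forming and breaking bonds have made 51% of their change in bond order on average. The same structure has a synchronicity of 0.72 at the transition state. As for its position, the blind forecast that the transition state would be central holds: the saddle point is central.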